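Here is the step on the board: `Fc1ccc([N:1]=[N+:2]=[N-:4])cc1.C[C:6](CC#N)=[CH2:7]>>C[C@@:6]1(CC#N)[N:1](c2ccc(F)cc2)[N:2]=[N:4][CH2:7]1`. Which bonds have to be made? You need N1-C6 and N4-C7, two new bonds. What gives way for them? C6-C7 drops to a single bond, and N1-N2 drops to a single bond. Now read the substituents. N1 carries the fluorinated benzene ring, C6 carries the methyl group and the side chain with the cyano group, and C7 is the methylene end. Walk round the new ring in the product: N1, N2, N4, C7, C6, five atoms as drawn. As drawn, from left to right, this step is a 1,3-dipolar cycloaddition of an azide to an alkene.

The saddle point and the minima on both sides were optimised at B3LYP-D3(BJ)/def2-SVP, and at that saddle point the reacting atoms form a ring of five atoms. Every other level here is a single point on those geometries. Two questions are open, then. How high is the barrier at each level? And how far does the number shift from one level to another?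

Energies are given in electronic energy at B3LYP-D3(BJ)/def2-SVP in the gas phase and a barrier is counted from the separated molecules, unless something else is named. Start at the level of the geometries, where the calculation finds a barrier that comes to 12.2 kcal/mol above the separated molecules, in electronic energy at B3LYP-D3(BJ)/def2-SVP in the gas phase. What about the two ends of the step? Here you have a reaction energy of -25.1 kcal/mol between the separate, relaxed molecules of the two sides, in electronic energy at B3LYP-D3(BJ)/def2-SVP in the gas phase.

Now the single points. What does the barrier become at the next level on your list? The answer is a barrier that comes to 17.1 kcal/mol above the separated molecules, in electronic energy at M06-2X/6-311+G(d,p)//B3LYP-D3(BJ)/def2-SVP in the gas phase. The two sides of the step are separated by a reaction energy of -29.3 kcal/mol between the separate, relaxed molecules of the two sides, in electronic energy at M06-2X/6-311+G(d,p)//B3LYP-D3(BJ)/def2-SVP in the gas phase. How large is the shift? Going from B3LYP-D3(BJ)/def2-SVP to M06-2X/6-311+G(d,p)//B3LYP-D3(BJ)/def2-SVP, in electronic energy in the gas phase, raises the barrier, counted from the separated molecules, by 4.9 kcal/mol.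

Next, the functional stays and the basis set changes. Where is the barrier then? This level has a barrier that comes to 21.4 kcal/mol above the separated molecules, in electronic energy at M06-2X/def2-TZVP//B3LYP-D3(BJ)/def2-SVP in the gas phase. For the two sides you get a reaction energy of -24.4 kcal/mol between the separate, relaxed molecules of the two sides, in electronic energy at M06-2X/def2-TZVP//B3LYP-D3(BJ)/def2-SVP in the gas phase. And the shift? Going from B3LYP-D3(BJ)/def2-SVP to M06-2X/def2-TZVP//B3LYP-D3(BJ)/def2-SVP, in electronic energy in the gas phase, raises the barrier, counted from the separated molecules, by 9.2 kcal/mol.

Last, the basis set stays and the functional changes. What do you read for the barrier now? You read a barrier that comes to 15.8 kcal/mol above the separated molecules, in electronic energy at PBE0-D3(BJ)/def2-TZVP//B3LYP-D3(BJ)/def2-SVP in the gas phase. Between the two sides stands a reaction energy of -27.0 kcal/mol between the separate, relaxed molecules of the two sides, in electronic energy at PBE0-D3(BJ)/def2-TZVP//B3LYP-D3(BJ)/def2-SVP in the gas phase. One shift remains to be stated. Going from B3LYP-D3(BJ)/def2-SVP to PBE0-D3(BJ)/def2-TZVP//B3LYP-D3(BJ)/def2-SVP, in electronic energy in the gas phase, raises the barrier, counted from the separated molecules, by 3.6 kcal/mol.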